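`N#C[C:6]1=[C:9](C#N)[C@@:2]2(c3cccnc3)[CH:11]=[CH:5][C@@H:4]1[CH2:8][CH2:10]2`

A: The bonds at stake are C2-C10 and C4-C8 in the reaction as drawn, `N#C[C:6]1=[C:9](C#N)[C@@:2]2(c3cccnc3)[CH:11]=[CH:5][C@@H:4]1[CH2:8][CH2:10]2>>N#C[c:6]1[c:9](C#N)[c:2](-c2cccnc2)[cH:11][cH:5][cH:4]1.[CH2:8]=[CH2:10]`. Both break, and no new bond has to form between atoms that start apart.

B: What links the atoms in the reactant?

A: Three bridges span C2 and C4: C9 and C6, C11 and C5, and C10 and C8. C6 and C9 each carry a cyano group, and C2 carries the pyridyl ring. The bridge of C10 and C8 leaves as one molecule, and C8-C10 rises to a double bond. The other two bridges stay behind in a six-membered ring.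

B: What do we call the step?

A: As drawn, from left to right, this step is a retro-Diels-Alder loss of an alkene from a bicyclooctadiene to an arene.

B: Then here is what is open. How high is the barrier, how far does that number move with the kind of energy, with the level and with the medium, and where does the step end?

A: Start with the convention: barriers are counted from the reactant at its lowest located minimum; unless something else is named they are given in electronic energy, in the gas phase, at ωB97M-V/def2-TZVP//B3LYP-D3(BJ)/def2-SVP. The calculation finds a barrier of 34.9 kcal/mol in electronic energy above the reactant at its lowest located minimum at ωB97M-V/def2-TZVP//B3LYP-D3(BJ)/def2-SVP in the gas phase.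

B: That is the bare electronic energy. What does zero-point energy do to it?

A: The climb comes to a barrier of 32.2 kcal/mol in electronic energy with zero-point energy above the reactant at its lowest located minimum at ωB97M-V/def2-TZVP//B3LYP-D3(BJ)/def2-SVP in the gas phase.

B: And enthalpy?

A: The same saddle point carries a barrier of 32.5 kcal/mol in enthalpy above the reactant at its lowest located minimum at ωB97M-V/def2-TZVP//B3LYP-D3(BJ)/def2-SVP in the gas phase.

B: Now free energy.

A: Here the step has a barrier of 31.9 kcal/mol in free energy (harmonic, 1 atm) above the reactant at its lowest located minimum at ωB97M-V/def2-TZVP//B3LYP-D3(BJ)/def2-SVP in the gas phase.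

B: And with the low modes treated separately?

A: That treatment yields a barrier of 31.8 kcal/mol in free energy (low modes after Grimme, 1 atm) above the reactant at its lowest located minimum at ωB97M-V/def2-TZVP//B3LYP-D3(BJ)/def2-SVP in the gas phase.

B: What does the standard state of a free energy stand for?

A: It is the reference concentration, for a dissolved species a fixed amount per volume, to which the free energy is referred. The route with low modes then gives a barrier of 31.8 kcal/mol in free energy (low modes after Grimme, 1 M) above the reactant at its lowest located minimum at ωB97M-V/def2-TZVP//B3LYP-D3(BJ)/def2-SVP in the gas phase.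

B: Now keep the geometries and change the level. What comes out?

A: Side by side, the barrier in electronic energy above the reactant at its lowest located minimum in the gas phase, always with the saddle point and the minima on both sides as optimised at B3LYP-D3(BJ)/def2-SVP, comes to 28.0 kcal/mol at B3LYP-D3(BJ)/def2-SVP, 27.6 kcal/mol at B3LYP-D3(BJ)/6-31G(d), 25.5 kcal/mol at B3LYP-D3(BJ)/def2-TZVP, 31.5 kcal/mol at M06-2X/def2-TZVP and 34.9 kcal/mol at ωB97M-V/def2-TZVP.

B: Last the medium. What does a continuum solvent do to the barrier?

A: For the first solvent, going from the gas phase to the SMD (solvation model based on density) continuum model of acetonitrile at B3LYP-D3(BJ)/def2-SVP, in electronic energy, moves the barrier, counted from the reactant at its lowest located minimum, by 0.4 kcal/mol, which counts as about the same. For the second, going from the gas phase to the SMD (solvation model based on density) continuum model of toluene at B3LYP-D3(BJ)/def2-SVP, in electronic energy, moves the barrier, counted from the reactant at its lowest located minimum, by 0.2 kcal/mol, which counts as about the same.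

B: Where does the step lead?

A: The step ends with a reaction energy of -5.7 kcal/mol in electronic energy between the minima at the two ends of the path at B3LYP-D3(BJ)/def2-SVP in the gas phase. The path shows a reaction energy of -0.9 kcal/mol in electronic energy between the minima at the two ends of the path at ωB97M-V/def2-TZVP//B3LYP-D3(BJ)/def2-SVP in the gas phase.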